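Study notes on one step, drawn as `CC(C)/[CH:4]=[S+:9]/[O-:6].CNC(=O)[CH:1]=[CH2:7]>>CNC(=O)[C@@H:1]1[O:6][S:9][C@@H:4](C(C)C)[CH2:7]1`.

The forecaster reasoned that the terminal alkene carbon C7 was the electrophilic end, since the amide carbonyl would pull density from it through conjugation. The step drawn here, read from left to right, is a 1,3-dipolar cycloaddition of a sulfine (a thiocarbonyl oxide) to an alkene. Partner A is `CC(C)/[CH:4]=[S+:9]/[O-:6]`, which bears C4, O6 and S9, and partner B is `[CH2:7]=[CH:1]C(=O)NC`, which bears C1 and C7.

Reading the drawing: in partner A, C4 carries the isopropyl group and is double-bonded to S9, and S9 is bonded to O6. Formally S9 has the positive charge and O6 the negative one. In partner B, C1 carries the amide group and is double-bonded to C7. C4-C7 forms and O6-C1 forms. C4-S9 drops to a single bond, and so does C7-C1. The ring of the product holds five atoms: C1, O6, S9, C4 and C7.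

The forecaster thought of C4 as the softer, carbon-like terminus of partner A. The forecaster judged O6 to be a harder, weakly nucleophilic oxygen next to the positive sulfur. The forecaster concluded that pairing C4 with C7 would make that bond the further advanced one at the saddle point. The forecaster expected C4-C7 to look like a typical partly formed carbon-carbon bond. It expected O6-C1 to stay the longer contact, since the oxygen would be approaching the carbon bearing the amide substituent. The forecaster judged partner A a sluggish dipole and partner B only moderately activated. It reasoned that the barrier should reflect both of these and the cost of bringing two molecules together. The forecaster pictured the saddle point as central, with one contact fairly advanced and the other still long.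

Now to the calculation. Along the path the bonds change in one stage. For the energies, what follows is free energy (harmonic, 1 atm) at B3LYP-D3(BJ)/def2-TZVP on geometries from B3LYP-D3(BJ)/def2-SVP in the gas phase wherever nothing else is named, with each barrier counted from the separated molecules.

How high does the step climb? On the geometries optimised at B3LYP-D3(BJ)/def2-SVP, the saddle point's and those of the minima on both sides, the barrier in free energy (harmonic, 1 atm) above the separated molecules in the gas phase comes to 17.7 kcal/mol at B3LYP-D3(BJ)/def2-SVP, 23.2 kcal/mol at M06-2X/6-311+G(d,p), 29.3 kcal/mol at M06-2X/def2-TZVP, 22.8 kcal/mol at ωB97X-D/def2-SVP and 27.1 kcal/mol at B3LYP-D3(BJ)/def2-TZVP. The blind forecast of 26.0 kcal/mol for the barrier in free energy (harmonic, 1 atm) above the separated molecules at B3LYP-D3(BJ)/def2-TZVP//B3LYP-D3(BJ)/def2-SVP in the gas phase lies 1.1 kcal/mol under the calculated value and counts as a hit. For the step as a whole, the calculation gives a reaction energy in free energy (harmonic, 1 atm) between the separate, relaxed molecules of the two sides at B3LYP-D3(BJ)/def2-TZVP//B3LYP-D3(BJ)/def2-SVP in the gas phase that comes to -11.5 kcal/mol.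

On to the geometry. The saddle point is exo, with the amide carbonyl s-cis to the C7-C1 double bond and the reacting atoms in a ring of five. The optimised structures have C4-C7 measuring 1.54 Å at the product end of the path and C4-C7 measuring 2.08 Å at the transition state. The forecast of 2.20 Å for C4-C7 is 0.12 Å longer than the calculated value and counts as a hit. For the other new bond, the optimised structures have O6-C1 measuring 1.42 Å at the product end of the path and O6-C1 measuring 2.28 Å at the transition state. The forecast of 2.50 Å for O6-C1 is 0.22 Å longer than the calculated value.

Last question: what does the saddle point look like? Here, by bond order is meant the Wiberg bond order in the IAO basis, by charge the IAO charge, at B3LYP-D3(BJ)/def2-SVP. The two new bonds show a bond order of 0.46 for C4-C7 at the transition state and a bond order of 0.28 for O6-C1. The bonds of the old framework show a bond order of 1.27 for C4-S9, a bond order of 1.48 for C7-C1 and a bond order of 1.15 for S9-O6. The two forming bonds have made 37% of their change in bond order on average. The blind forecast that the transition state would be central does not hold: the saddle point is early.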